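Let me begin with what the forecaster had. It saw no number of the calculation, only the structures, the bonds that change, the level, the medium and the question. I stand where it stood, and I look at the same drawing.

The step as drawn is `c1cc(F)ccc1N1CCC(/[C:3]([O:5][CH2:1][CH:7]=[CH2:6])=[CH:4]/C[C@H](c2ccc(cc2)F)Oc2ccc(N)cc2)CC1>>c1cc(ccc1O[C@H](C[C@@H:4]([C:3](C1CCN(CC1)c1ccc(F)cc1)=[O:5])[CH2:6][CH:7]=[CH2:1])c1ccc(cc1)F)N`.

I read the labels one at a time. In the reactant, C1 is bonded to O5, and C6 is the terminal alkene carbon. C3 carries O5, the piperidine ring and a double bond to C4. C6-C4 forms. C1-O5 breaks. O5-C3 rises to a double bond, the ketone of the product. C3-C4 becomes a single bond. C7-C1 turns into a double bond. C6-C7 drops to a single bond. I commit to that reading.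

What happens here is a Claisen rearrangement of an allyl enol ether.

Now the forecaster's reasoning. The forecaster reasoned from the barrier of the parent ether. It reasoned that the secondary alkyl group on C3 should lower that barrier by donation. The forecaster judged that the chain on C4 should have a small net effect. The distant aryl ether, fluorophenyl and amino groups should have little electronic effect. The barrier should end up somewhat under that of the parent ether. The forecaster pictured a somewhat dissociative transition state. It expected a strong stretch of C1-O5. It expected C6-C4 to be the longer of the two, since carbon-carbon bonding should be less advanced than carbon-oxygen cleavage.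

Now the energy.

Counting starts at the reactant-side minimum, in gas-phase electronic energy.

The energies and coordinates were obtained with OrbMol v2, a neural network potential.

How high is the step? The climb comes out as a barrier of 27.8 kcal/mol. The blind guess of 27.0 kcal/mol for the barrier came out 0.8 kcal/mol too low. The barrier is that of a single starting conformer.

And the two sides of the step? For those I write down a reaction energy of -22.1 kcal/mol between the two end minima.

Next I ask how far each bond has changed. The bond orders are Wiberg's, taken from GFN2-xTB. For the two drawn as forming and breaking, I read C6-C4 with a bond order of 0.33 in the transition structure and C1-O5 with a bond order of 0.46. Around C3, the saddle point has C3-C4 with a bond order of 1.45 and O5-C3 with a bond order of 1.36. On the C7 side, it has C7-C1 with a bond order of 1.37 and C6-C7 with a bond order of 1.55.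

Last come the lengths. I take the breaking bond. The reactant has a C1-O5 length of 1.43 Å at the start of the path. The calculation places C1-O5 at 1.88 Å at the saddle point. The forecast of 2.00 Å for C1-O5 proved 0.12 Å too long.

Now the forming bond. The product has C6-C4 measuring 1.54 Å at the product end. The saddle point shows C6-C4 of length 2.23 Å at the saddle point. The guess of 2.30 Å for C6-C4 came out 0.07 Å too long. The potential mimics ωB97M-V in def2-TZVPD. One shift fitted to DFT on similar steps lowered the energy of the saddle point by three tenths of a kcal/mol.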